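The bonds to make and to break are all in this scheme, with labels on the atoms that take part: `O=[C:2]=[CH:7]Cl.CC(C)(C)[CH:1]=[O:6]>>CC(C)(C)[C@H:1]1[C@H:7](Cl)[C:2](=O)[O:6]1`. The step drawn here, read from left to right, is a [2+2] cycloaddition of a ketene with a carbonyl compound to a beta-lactone.

On the left stand two separate molecules. One is chloroketene, `O=[C:2]=[CH:7]Cl`, in which the central carbon C2 is double-bonded to C7 and to an oxygen. The other is pivalaldehyde, `CC(C)(C)[CH:1]=[O:6]`, in which the carbonyl carbon C1 is double-bonded to O6. On the right stands a single molecule, `CC(C)(C)[C@@H]1OC(=O)[C@H]1Cl`.

New on the right are C7-C1, which joins the chlorine-bearing carbon to the aldehyde carbon, and C2-O6, which joins the central carbon of the ketene to the aldehyde oxygen. With C7-C2 and C1-O6 already in place, these two new bonds close a ring of four atoms. What goes is one bond of each of two double bonds: C7-C2 drops to a single bond, and C1-O6 drops to a single bond. O6 is now the ring oxygen, and C2 is the carbonyl carbon of the lactone. On C7 sit a chlorine and a hydrogen, and on C1 a tert-butyl group and a hydrogen. The drawing gives both of these atoms a defined configuration, and neither is a stereocentre on the left.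

The two reaction energies told here are taken between the separate, relaxed molecules of the two sides, as the product side's energy less the reactant side's; the class is one in which two molecules become one; energies, geometries and harmonic frequencies alike come from B3LYP-D3(BJ)/def2-SVP, gas phase. This step has an electronic reaction energy of -37.8 kcal/mol; with zero-point energy it stands at -33.1 kcal/mol: a correction of +4.7 kcal/mol. Zero-point energy is what vibrations hold even at absolute zero; where two molecules join, part of their translation and rotation turns into new vibrations, which add to the product side's zero-point energy. Leaving the class aside and counting all 22,029 computed steps in which two molecules become one, none larger than 28 non-hydrogen atoms, the middle one of the corrections is +4.5 kcal/mol; four in five stay between +3.4 kcal/mol and +5.6 kcal/mol; without a class to go by, the estimate is the electronic reaction energy plus 4.5 kcal/mol, give or take 1.1 kcal/mol. That count is mostly of cycloadditions, though, and a whole class of any kind can lie outside its margin. For the 383 steps counted in this class alone the correction has a median of +4.8 kcal/mol and spans +4.2 kcal/mol to +5.2 kcal/mol in four cases of five; this step lies inside that range. With the class known, add 4.8 kcal/mol to a further step's electronic reaction energy to get the one with zero-point energy, with a margin of 0.6 kcal/mol, as far as that range reaches from the median; a margin here is on the correction alone, not on the reaction energy's own accuracy. On this step, by the count of molecules alone, -37.8 kcal/mol plus 4.5 kcal/mol gives -33.3 kcal/mol, 0.2 kcal/mol from the computed -33.1 kcal/mol: inside the count's margin of 1.1 kcal/mol. The class's rule, worked likewise: -37.8 kcal/mol plus 4.8 kcal/mol gives -33.0 kcal/mol, 0.1 kcal/mol from the computed -33.1 kcal/mol, inside the class's margin of 0.6 kcal/mol; the nearer estimate is the class's.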